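Read from `O=C[C@H:5]1[CH2:3][C:7](=O)[O:9]1>>O=C[CH:5]=[CH2:3].O=[C:7]=[O:9]`, a formyl group sits on C5, and C5 also carries one hydrogen and is the stereocentre of the reactant. C3, next to it, is a methylene group. C7 bears an exocyclic carbonyl oxygen, and O9 is the ring oxygen joined to C5 and C7. The step drawn here, read from left to right, is a loss of carbon dioxide from a beta-lactone ([2+2] cycloreversion to an alkene).

What is the reactant? `O=C[C@H:5]1[CH2:3][C:7](=O)[O:9]1` is a four-membered ring of C5, C3, C7 and O9, and the ester group is built from C7, its carbonyl oxygen and O9. The formyl group is a substituent on the ring; its carbon and oxygen carry no label and stand as drawn on both sides of the reaction. The molecule is neutral, with no formal charge on any atom.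

Which bonds change? All four bonds of the ring change in this step. C3-C7 breaks and C5-O9 breaks, and these two are opposite sides of the ring. C3-C5 rises to a double bond, and O9-C7 rises to a double bond. No bond forms between atoms that were apart in the reactant.

What is new in the products? One molecule stands on the left and two on the right. `[CH2:3]=[CH:5]C=O` holds a carbon-carbon double bond between C3 and C5, with C3 a methylene end and C5 bearing the formyl group and its one hydrogen; the stereocentre at C5 is gone. `O=[C:7]=[O:9]` holds C7 with two carbon-oxygen double bonds, one to O9 and one to the carbonyl oxygen it already had.

Both barriers count from the reactant at its lowest located minimum, at B3LYP-D3(BJ)/def2-SVP in the gas phase, with geometries and harmonic frequencies of that level; in this class one molecule passes through the saddle point. Zero-point energy is what a molecule's vibrations keep at absolute zero; a barrier takes in its change from starting point to saddle point. A correction of -2.3 kcal/mol leads from 38.9 kcal/mol in electronic energy to 36.6 kcal/mol with zero-point energy. In the 170 reactions counted for this class the median correction is -2.4 kcal/mol, four in five from -2.8 kcal/mol to -2.0 kcal/mol. Among these reactions a correction of -2.4 kcal/mol brought the electronic barrier to the one with zero-point energy, within a margin of 0.4 kcal/mol, in at least four cases in five. Here: 38.9 kcal/mol less 2.4 kcal/mol leaves 36.5 kcal/mol, against 36.6 kcal/mol computed: 0.1 kcal/mol apart, inside the margin.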